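`C[c:3]1[n:7][n:9](-c2c(F)c(F)c(F)c(F)c2F)[c:2](=O)[o:1]1>>C[C:3]#[N+:7][N-:9]c1c(F)c(F)c(F)c(F)c1F.O=[C:2]=[O:1]`

`CC(=O)c1ccc(-[n:9]2[n:7][c:3](C)[o:1][c:2]2=O)cc1>>CC(=O)c1ccc([N-:9][N+:7]#[C:3]C)cc1.O=[C:2]=[O:1]`

The two reactions drawn here belong to one class: read from left to right, each is a loss of carbon dioxide from a 1,3,4-oxadiazol-2(3H)-one to a nitrile imine.

The pentafluorophenyl member and the 4-acetylphenyl member share the same core. Each starts from a five-membered ring of two nitrogens, two carbons and one oxygen. Going round the ring, O1 is bonded to C2, C2 to N9, N9 to N7, N7 to C3, and C3 back to O1. C2 carries a carbonyl oxygen outside the ring, C3 carries a methyl group, and a double bond joins C3 and N7.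

In both members two ring bonds break, C3-O1 and N9-C2, and no new bond forms between separate atoms. The ring is thereby cut into two pieces. One piece is C2 with O1 and the carbonyl oxygen: carbon dioxide, in which C2-O1 rises to a double bond. The other piece keeps the methyl group on C3, and C3-N7 is drawn as a triple bond. N7 bears a formal positive charge and N9 a formal negative charge, and the bond between the two nitrogens stays in place. This open chain is the nitrile imine.

The one thing changed is the aryl group on N9. N9 loses a bond in the reaction, so the group sits directly on a reacting atom. In the pentafluorophenyl member it is a benzene ring with fluorine on the five other ring carbons. In the 4-acetylphenyl member it is a benzene ring with an acetyl group on the carbon opposite the one bonded to N9.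

Which barrier is the lower is said only for gaps over 1.0 kcal/mol; for either member a barrier is the height above the reactant at its lowest located minimum; the geometries come from B3LYP-D3(BJ)/def2-SVP for both kinds of energy, the harmonic frequencies from the same level; every barrier below is computed at B3LYP-D3(BJ)/def2-SVP in the gas phase; a free energy here means 298.15 K and an ideal gas at 1 atm for every molecule.

In electronic energy one finds a barrier of 50.9 kcal/mol for the pentafluorophenyl member and of 53.3 kcal/mol for the 4-acetylphenyl member; the gap is 2.4 kcal/mol, and the lower barrier is the pentafluorophenyl member's.

In free energy the calculation gives 46.2 kcal/mol for the pentafluorophenyl member and 47.6 kcal/mol for the 4-acetylphenyl member; the pentafluorophenyl member's is the lower by 1.4 kcal/mol.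

The barriers move by -4.7 kcal/mol for the pentafluorophenyl member and by -5.7 kcal/mol for the 4-acetylphenyl member between electronic energy and free energy; the 4-acetylphenyl member's barrier less the pentafluorophenyl member's makes a gap of +2.4 kcal/mol before the change and of +1.4 kcal/mol after, a move of 1.0 kcal/mol.

Across 86 counted pairs of 41 reactions in this class, a gap moves by 0.5 kcal/mol in the median where a barrier moves by 5.6 kcal/mol (sizes alone), and by 1.2 kcal/mol or less in eight pairs of ten; where the gap is called in electronic energy, in 29 pairs, the order holds in free energy in 28, turns in none and is too close to call in 1; this pair is among those counted.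

Should a further pair of this class come up, the gap in free energy is estimated as the gap in electronic energy, plus or minus 1.2 kcal/mol in eight cases of ten; a single barrier is another matter: its median move, 5.6 kcal/mol, is at least twice the gap's, 0.5 kcal/mol; these numbers leave aside how near the harmonic treatment comes to the truth.

With 1.0 kcal/mol, the move of this pair's gap lies within the allowance of 1.2 kcal/mol; the pair's order holds: the pentafluorophenyl member has the lower barrier in electronic energy and in free energy.

How often such an estimate holds was counted on some computed cases of the class; for further cases it may hold less often.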